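We write the step on the board, `C[S:8]CC1OCCO1.C1CC1[CH2:9][Cl:5]>>C[S@+:8](CC1OCCO1)[CH2:9]C1CC1.[Cl-:5]`, and read the groups around the reacting atoms. S8 carries a methyl group and a methylene group. That methylene leads on to a ring of five atoms with two oxygens in it. C9 carries Cl5 and a cyclopropyl group. On the right of the arrow, S8 bears a positive charge and three carbon groups, and Cl5 stands alone as an anion. One bond forms, S8-C9, and one breaks, C9-Cl5.

As drawn, from left to right, this step is a bimolecular alkylation of a sulfide by an alkyl halide to a sulfonium salt.

There is one saddle point between these two sides, and we want to put its barrier on the board. How high is it? Which kind of energy do we quote, and from which zero do we count? Let us fix the convention before we write anything down. What follows is electronic energy at ωB97M-V/def2-TZVP on geometries from B3LYP-D3(BJ)/ma-def2-SVP (with p functions on hydrogen) in a conductor-like polarizable continuum model of acetonitrile wherever nothing else is named, with each barrier counted from the separated molecules; the geometries were optimised in that medium too.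

We begin with the bare electronic energy, and our entry is a barrier in electronic energy above the separated molecules at ωB97M-V/def2-TZVP//B3LYP-D3(BJ)/ma-def2-SVP (with p functions on hydrogen) in a conductor-like polarizable continuum model of acetonitrile that comes to 20.9 kcal/mol. Zero-point energy is the vibrational energy that a molecule keeps even in its lowest state. We add it at each point of the path. Going from electronic energy to electronic energy with zero-point energy at B3LYP-D3(BJ)/ma-def2-SVP (with p functions on hydrogen) in a conductor-like polarizable continuum model of acetonitrile moves the barrier, counted from the separated molecules, by 0.1 kcal/mol, which counts as about the same. Next we turn to enthalpy, and the entry on the board is a barrier in enthalpy above the separated molecules at ωB97M-V/def2-TZVP//B3LYP-D3(BJ)/ma-def2-SVP (with p functions on hydrogen) in a conductor-like polarizable continuum model of acetonitrile that comes to 21.2 kcal/mol.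

Then comes free energy in its harmonic form, where we write a barrier in free energy (harmonic, 1 atm) above the separated molecules at ωB97M-V/def2-TZVP//B3LYP-D3(BJ)/ma-def2-SVP (with p functions on hydrogen) in a conductor-like polarizable continuum model of acetonitrile that comes to 32.1 kcal/mol. Going from electronic energy to free energy (harmonic, 1 atm) at B3LYP-D3(BJ)/ma-def2-SVP (with p functions on hydrogen) in a conductor-like polarizable continuum model of acetonitrile raises the barrier, counted from the separated molecules, by 11.2 kcal/mol. Now we change the treatment of the low modes, and the board carries a barrier in free energy (low modes after Grimme, 1 atm) above the separated molecules at ωB97M-V/def2-TZVP//B3LYP-D3(BJ)/ma-def2-SVP (with p functions on hydrogen) in a conductor-like polarizable continuum model of acetonitrile that comes to 33.4 kcal/mol. Then we change the standard state. For the harmonic treatment we note a barrier in free energy (harmonic, 1 M) above the separated molecules at ωB97M-V/def2-TZVP//B3LYP-D3(BJ)/ma-def2-SVP (with p functions on hydrogen) in a conductor-like polarizable continuum model of acetonitrile that comes to 30.3 kcal/mol. For the low modes we note a barrier in free energy (low modes after Grimme, 1 M) above the separated molecules at ωB97M-V/def2-TZVP//B3LYP-D3(BJ)/ma-def2-SVP (with p functions on hydrogen) in a conductor-like polarizable continuum model of acetonitrile that comes to 31.5 kcal/mol.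

Each of these counts begins at the separated molecules. The two partners also form a complex, and we can begin the count there. From that zero we have a barrier in electronic energy above the complex of the two partners at ωB97M-V/def2-TZVP//B3LYP-D3(BJ)/ma-def2-SVP (with p functions on hydrogen) in a conductor-like polarizable continuum model of acetonitrile that comes to 25.0 kcal/mol. In free energy, the same zero gives a barrier in free energy (harmonic, 1 atm) above the complex of the two partners at ωB97M-V/def2-TZVP//B3LYP-D3(BJ)/ma-def2-SVP (with p functions on hydrogen) in a conductor-like polarizable continuum model of acetonitrile that comes to 25.9 kcal/mol. How far apart do the two zeros lie? Counted from the complex of the two partners the barrier in electronic energy at B3LYP-D3(BJ)/ma-def2-SVP (with p functions on hydrogen) in a conductor-like polarizable continuum model of acetonitrile is 5.1 kcal/mol higher than counted from the separated molecules. The depth of the complex is no sharp number here: in a double-zeta basis close partners borrow each other's basis functions, and that lowers both the complex and the transition state by a few kcal/mol against the separated molecules.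

Where does the step lead? The path ends with a reaction energy in electronic energy between the minima at the two ends of the path at ωB97M-V/def2-TZVP//B3LYP-D3(BJ)/ma-def2-SVP (with p functions on hydrogen) in a conductor-like polarizable continuum model of acetonitrile that comes to -1.3 kcal/mol. The same minima give a reaction energy in electronic energy between the minima at the two ends of the path at B3LYP-D3(BJ)/ma-def2-SVP (with p functions on hydrogen) in a conductor-like polarizable continuum model of acetonitrile that comes to -4.9 kcal/mol.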